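Which bonds are made and broken in `C[c:2]1[n:8][n:3][n:9](-c2ccccc2C(F)(F)F)[n:1]1>>C[C:2]#[N+:1][N-:9]c1ccccc1C(F)(F)F.[N:8]#[N:3]`, and what barrier does the step carry?

The step drawn here, read from left to right, is a loss of dinitrogen from a 2,5-disubstituted tetrazole to a nitrile imine.

C2-N8 and N9-N3 are the two bonds that break, and no pair of atoms is newly joined: every atom pair bonded in the products is already bonded in the reactant, where C2-N1 and N3-N8 are ring bonds. The reactant `C[c:2]1[n:8][n:3][n:9](-c2ccccc2C(F)(F)F)[n:1]1` has a five-membered ring of one carbon and four nitrogens, running C2, N8, N3, N9, N1 and back to C2. C2 bears a methyl group. N9 bears a phenyl ring, and that ring carries a trifluoromethyl group on the carbon next to the one joined to N9. N8 and N3 lie side by side between C2 and N9 and bear no substituent; N1 lies between N9 and C2 and bears none either. Cutting C2-N8 and N9-N3 takes N8 and N3 out of the ring as one unit and opens what remains into a chain of three atoms, C2, N1 and N9. The unit of N8 and N3 is dinitrogen, `[N:8]#[N:3]`, with N3-N8 drawn as a triple bond. What is new in the other product, `C[C:2]#[N+:1][N-:9]c1ccccc1C(F)(F)F`, is C2-N1 drawn as a triple bond, with a formal positive charge on N1 and a formal negative charge on N9. C2 now bears the methyl group and N1, and N9 bears N1 and the aryl ring.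

Gas phase, electronic energies, barriers from the minimum at the reactant end of the path; the geometries come from B3LYP-D3(BJ)/def2-SVP.

35.0 kcal/mol at B3LYP-D3(BJ)/def2-SVP, 43.6 kcal/mol at ωB97M-V/def2-TZVP: this step's barrier moves by +8.6 kcal/mol between the two.

That move has a median of +7.6 kcal/mol in its class (55 steps computed alike) and runs from +7.3 kcal/mol to +7.9 kcal/mol in eight of ten: this step lies over the upper end of that span.

In eight of ten or more of these steps the class's median, added to the barrier at B3LYP-D3(BJ)/def2-SVP, gave the barrier at ωB97M-V/def2-TZVP to within 0.3 kcal/mol: on a next step of the class computed alike allow for that much.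

For this step the sum did not come within the allowance: 42.6 kcal/mol, 1.0 kcal/mol from its barrier at ωB97M-V/def2-TZVP; with nothing added the two barriers lie 8.6 kcal/mol apart; this step is itself among the 55 steps counted.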